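`CO[c:9]1o[cH:3][cH:1][cH:2]1.C1CC1[CH:5]=[O:7]>>CO[C@@:9]12O[C@@H:3]([CH:1]=[CH:2]1)[O:7][C@H:5]2C1CC1`

`Cl[c:9]1o[cH:3][cH:1][cH:2]1.C1CC1[CH:5]=[O:7]>>Cl[C@@:9]12O[C@@H:3]([CH:1]=[CH:2]1)[O:7][C@H:5]2C1CC1`

The two reactions drawn here belong to one class: read from left to right, each is a hetero-Diels-Alder reaction of a diene with a heterodienophile.

The methoxy member and the chloro member share one partner, cyclopropanecarbaldehyde, in which C5 is double-bonded to O7 and carries a cyclopropyl ring. They also share a five-membered furan skeleton: C9, C2, C1 and C3 run in sequence, and a ring oxygen links C9 back to C3, with double bonds drawn at C9-C2 and C1-C3. The diene ends are C9 and C3, and the heterodienophile is the carbonyl group of the aldehyde. In both reactions two bonds form, C9-C5 and C3-O7, and no bond breaks. C9-C2, C1-C3 and C5-O7 each drop to a single bond, and C2-C1 rises to a double bond. The one group that differs stands on C9: a methoxy group in the methoxy member, a chlorine atom in the chloro member. It is attached directly to an atom that gains a bond, C9 being one end of the new C9-C5 bond. Each product is a bicycle. A six-membered ring runs through C9, C2, C1, C3, O7 and C5, the former ring oxygen bridges C9 and C3, and C5 keeps its cyclopropyl ring.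

Gaps of 1.0 kcal/mol or less are left uncalled; all barriers here are electronic energies in the gas phase; no structure is optimised anew for either level: the geometries are those of B3LYP-D3(BJ)/def2-SVP; the two barriers have one kind of zero: the separated molecules. The methoxy member's barrier stands at 26.8 kcal/mol and the chloro member's at 25.5 kcal/mol at B3LYP-D3(BJ)/def2-SVP; the chloro member's is the lower by 1.3 kcal/mol. For the methoxy member the barrier at ωB97M-V/def2-TZVP is 28.4 kcal/mol, for the chloro member it is 26.8 kcal/mol: the two lie 1.6 kcal/mol apart, and the chloro member has the lower barrier. Between B3LYP-D3(BJ)/def2-SVP and ωB97M-V/def2-TZVP the two barriers move by +1.6 kcal/mol (the methoxy member) and +1.3 kcal/mol (the chloro member); the gap, the chloro member's barrier less the methoxy member's, goes from -1.3 kcal/mol to -1.6 kcal/mol: a move of 0.3 kcal/mol. Over 509 counted pairs, made of 516 reactions of this class, a gap moves by 0.5 kcal/mol in the median where a barrier moves by 5.1 kcal/mol (sizes alone), and by 0.9 kcal/mol or less in eight pairs of ten; counted over the 357 pairs whose gap is called at B3LYP-D3(BJ)/def2-SVP: the same order at ωB97M-V/def2-TZVP in 331, the other order in 1, too close to call in 25; this pair is among those counted. With a further pair of the class in view, the gap at B3LYP-D3(BJ)/def2-SVP carries over to ωB97M-V/def2-TZVP as it is, within 0.9 kcal/mol in eight cases of ten; a barrier by itself moves by 5.1 kcal/mol in the median, at least twice as far as a gap (0.5 kcal/mol); the 0.9 kcal/mol comes from the spread of the gaps' moves and holds nothing of the error of either level. This pair's gap moves by 0.3 kcal/mol, within the 0.9 kcal/mol that eight of ten keep; the order of the two holds, with the chloro member the lower at B3LYP-D3(BJ)/def2-SVP as at ωB97M-V/def2-TZVP.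

How often such an estimate holds was counted on some computed cases of the class; for further cases it may hold less often.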